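What sits on the reacting atoms? In `C[CH2:9][OH:4]`, C9 carries a methyl group, H9 and O4, and O4 carries H4. In `C[C:1](CC(F)F)=[O:3]`, C1 carries a methyl group and a methylene linked to a difluoromethyl group, and it is double-bonded to O3. The whole step is drawn as `C[CH2:9][OH:4].C[C:1](CC(F)F)=[O:3]>>C[CH:9]=[O:4].C[C@H:1](CC(F)F)[OH:3]`. H9-C1 and H4-O3 form, while H9-C9 and O4-H4 break; C9-O4 rises to a double bond and C1-O3 drops to a single bond.

The step drawn here, read from left to right, is an uncatalysed transfer of two hydrogens from an alcohol to a carbonyl group.

What could be anticipated from the drawing alone? The forecaster pictured a partial negative charge on H9 and a partial positive charge on C9. It reasoned that nothing would stabilise that separation and that the barrier would pay for it. It expected the difluoromethyl group to lower the barrier by making C1 a better hydride acceptor. The forecaster thought a ketone carbonyl better stabilised than an aldehyde carbonyl, so moving the double bond to the aldehyde side should cost energy. It expected the same group to trim that cost. It concluded that the reaction should be endothermic.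

Before any height can be trusted, one must ask what is being quoted and from where. What follows is electronic energy at ωB97M-V/def2-TZVP on geometries from B3LYP-D3(BJ)/def2-SVP in the gas phase, with each barrier counted from the separated molecules, wherever nothing else is named. The saddle point stands at a 29.9 kcal/mol barrier at ωB97M-V/def2-TZVP//B3LYP-D3(BJ)/def2-SVP in the gas phase, in electronic energy, above the separated molecules. The blind forecast of 42.0 kcal/mol for the barrier in electronic energy above the separated molecules at ωB97M-V/def2-TZVP//B3LYP-D3(BJ)/def2-SVP in the gas phase came out 12.1 kcal/mol too high.

Is bare electronic energy the whole story? With zero-point energy the calculation has a 27.3 kcal/mol barrier at ωB97M-V/def2-TZVP//B3LYP-D3(BJ)/def2-SVP in the gas phase, in electronic energy with zero-point energy, above the separated molecules. Enthalpy brings a 26.5 kcal/mol barrier at ωB97M-V/def2-TZVP//B3LYP-D3(BJ)/def2-SVP in the gas phase, in enthalpy, above the separated molecules. Free energy brings a 39.9 kcal/mol barrier at ωB97M-V/def2-TZVP//B3LYP-D3(BJ)/def2-SVP in the gas phase, in free energy (harmonic, 1 atm), above the separated molecules.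

How much rests on the soft vibrations? The treatment of low modes after Grimme places each vibration's entropy between that of a harmonic oscillator and that of a free rotor, closer to the rotor the softer the vibration, and leaves zero-point energy and enthalpy harmonic. This treatment yields a 40.4 kcal/mol barrier at ωB97M-V/def2-TZVP//B3LYP-D3(BJ)/def2-SVP in the gas phase, in free energy (low modes after Grimme, 1 atm), above the separated molecules.

Does the standard state matter? The harmonic figure becomes a 38.0 kcal/mol barrier at ωB97M-V/def2-TZVP//B3LYP-D3(BJ)/def2-SVP in the gas phase, in free energy (harmonic, 1 M), above the separated molecules. Its counterpart with treated low modes is a 38.5 kcal/mol barrier at ωB97M-V/def2-TZVP//B3LYP-D3(BJ)/def2-SVP in the gas phase, in free energy (low modes after Grimme, 1 M), above the separated molecules.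

From where should the count begin? The two partners also form a complex, and that minimum yields a 37.7 kcal/mol barrier at ωB97M-V/def2-TZVP//B3LYP-D3(BJ)/def2-SVP in the gas phase, in electronic energy, above the complex of the two partners. In free energy, the same starting point yields a 35.8 kcal/mol barrier at ωB97M-V/def2-TZVP//B3LYP-D3(BJ)/def2-SVP in the gas phase, in free energy (harmonic, 1 atm), above the complex of the two partners.

Where does the step lead? The path ends at a reaction energy of 2.8 kcal/mol at ωB97M-V/def2-TZVP//B3LYP-D3(BJ)/def2-SVP in the gas phase, in electronic energy, between the minima at the two ends of the path. The geometry level has a reaction energy of 2.7 kcal/mol at B3LYP-D3(BJ)/def2-SVP in the gas phase, in electronic energy, between the minima at the two ends of the path. The free molecules show a reaction energy of 1.0 kcal/mol at ωB97M-V/def2-TZVP//B3LYP-D3(BJ)/def2-SVP in the gas phase, in electronic energy, between the separate, relaxed molecules of the two sides. The blind forecast of 3.0 kcal/mol for the reaction energy in electronic energy between the separate, relaxed molecules of the two sides at ωB97M-V/def2-TZVP//B3LYP-D3(BJ)/def2-SVP in the gas phase came out 2.0 kcal/mol too high, which counts as a hit.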